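Groups on the reacting atoms, straight from the drawing of the methyl member: `C[C:5](=[CH2:7])[CH2:8][B-:3](F)(F)[N+:2](C)=[CH2:6]>>C[C:5]([CH2:7][CH2:6][N:2](C)[B:3](F)F)=[CH2:8]`. The methyl group stands on C5, the middle carbon of the chain C7, C5, C8. C5 carries a double bond to C7 and a single bond to C8. C8 is attached to B3, which also holds two fluorines and is joined to N2. N2 bears its own methyl group and a double bond to the methylene carbon C6. Formal charges: minus on B3, plus on N2.

The partner in this pair is `[CH2:7]=[C:5]([CH2:8][B-:3](F)(F)[N+:2](=[CH2:6])C)c1c(F)c(F)c(F)c(F)c1F`, where a pentafluorophenyl group stands on C5 in place of the methyl group and nothing else differs. In the drawn reaction, C7-C6 forms and C8-B3 breaks. C7-C5 drops to a single bond, C5-C8 gains double-bond character, and N2-C6 drops to a single bond. C5 is an end of neither the forming nor the breaking bond. The varied group therefore sits one atom away from both, on the carbon between C7 and C8.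

Open questions. What does the swap do to the barrier? How far has each of the two bonds come at the transition state? How evenly do they change? Where does the step end?

Barrier: unless something else is named, barriers are counted from the reactant at its lowest located minimum and given in electronic energy, in the gas phase, at ωB97M-V/def2-TZVP//B3LYP-D3(BJ)/def2-SVP. In this pair, from the pentafluorophenyl member to the methyl member the barrier in electronic energy above the reactant at its lowest located minimum at ωB97M-V/def2-TZVP//B3LYP-D3(BJ)/def2-SVP in the gas phase goes down by 4.2 kcal/mol, from 11.1 kcal/mol to 6.9 kcal/mol.

On to the transition states. The charges are IAO charges and the bond orders are of Wiberg's kind, in the IAO basis, at B3LYP-D3(BJ)/def2-SVP. The group stands on C5, and C5 is bonded to C7. The bond to ask about next is C7-C6, then C8-B3. For the methyl member, at the transition state of the methyl member, C8-B3 is less advanced than C7-C6. Now both members side by side, with the atoms at the ends of these two bonds in view: the two members are about the same in the mean share of their change in bond order that the two forming and breaking bonds have made, the charge on C7, the charge on C8, the charge on B3 and the charge on C6, all at the transition state. As for the position along the path, the transition state is early in both members.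

How evenly do the bonds change? In the calculation, the synchronicity at the transition state of the pentafluorophenyl member, 0.80, is larger than that at the transition state of the methyl member, 0.73.

Now the end of the step. The methyl member ends as `[CH2:8]=[C:5](C)[CH2:7][CH2:6][N:2](C)[B:3](F)F` and the pentafluorophenyl member as `[CH2:8]=[C:5]([CH2:7][CH2:6][N:2](C)[B:3](F)F)c1c(F)c(F)c(F)c(F)c1F`. In both, C5 is double-bonded to C8, C7 is joined to C6, B3 keeps its two fluorines on N2, and the formal charges are gone. For the energy of this step, the reaction energy in electronic energy between the reactant and the product, each at its lowest located minimum at ωB97M-V/def2-TZVP//B3LYP-D3(BJ)/def2-SVP in the gas phase for the methyl member, -24.7 kcal/mol, is lower than that for the pentafluorophenyl member, -23.2 kcal/mol.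

One more pair of barriers to keep beside the earlier pair: the barrier in electronic energy above the reactant at its lowest located minimum at B3LYP-D3(BJ)/def2-SVP in the gas phase for the pentafluorophenyl member, 7.1 kcal/mol, is higher than that for the methyl member, 4.0 kcal/mol.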